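`[CuH:3]<-1(<-[CH2:4]=[CH:1]1[C@@H]1c2c(cc(OC)cc2OC(=O)C1=C)OC)<-[C]1N(c2c(C)cc(cc2C)C)CCN1c1c(C)cc(C)cc1C`

On Cu3 sit the hydrogen H3 and the vinyl group C1-C4, bonded side-on through both of its carbons. C1 carries a ring carbon of a lactone, and that lactone is fused to a benzene ring with methoxy groups and has an exocyclic methylene beside its carbonyl. Here is the step:

`[CuH:3]<-1(<-[CH2:4]=[CH:1]1[C@@H]1c2c(cc(OC)cc2OC(=O)C1=C)OC)<-[C]1N(c2c(C)cc(cc2C)C)CCN1c1c(C)cc(C)cc1C>>[Cu:3]([CH2:4][CH2:1][C@H]1C(=C)C(=O)Oc2c1c(cc(c2)OC)OC)<-[C]1N(CCN1c1c(cc(C)cc1C)C)c1c(cc(cc1C)C)C`

The change drawn is an insertion of an alkene into a copper-hydrogen bond that leaves copper on the end carbon. The ligands on Cu3 at the start include a dimesityl imidazolidinylidene carbene, and that carbene stays on Cu3 from start to end. The neural network potential OrbMol v2 gave the coordinates and energies; the potential was trained to reproduce ωB97M-V/def2-TZVPD, and geometries and energies carry a correction from a small network, which learned at that level from related steps but from none that leave copper on the end carbon. By the drawing, C1-H3 forms while Cu3-H3 and Cu3-C1 break. At the start C1 and C4 share a double bond; at the end they share a single bond, C4 is bonded to Cu3, and C1 has become a methylene. The lactone, the methoxy groups and the exocyclic methylene come through the drawing untouched, and the ring carbon on C1 keeps its own hydrogen.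

The drawing leaves some things open, and you will want them settled before you trust the step. Who chose which carbon gets H3? The direction of addition was set by the drawing and not chosen by the calculation, and the direction that puts Cu3 on C1 is not covered here. Does the exocyclic methylene on the lactone compete for H3? No other reactive group of the molecule was examined. Which spin state was used? All three points were treated with paired spins, as a singlet.

Now the shape. Does H3 loosen from Cu3 on its way to C1? Cu3-H3 is 1.56 Å in the first minimum and 1.64 Å in the transition state. What happens to the copper-carbon contact? Cu3-C1 passes from 2.02 Å in the first minimum to 2.04 Å at the transition state. And the vinyl carbons? In the first minimum C1-C4 is 1.38 Å, at the transition state 1.44 Å. How far along is H3 at the top? C1-H3 measures 1.60 Å in the transition state. What about the second minimum? Bond lengths at the end are left out, as too few were checked.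

Last, what does the step cost? Energies are gas-phase electronic energy, measured from the starting minimum. The step crosses a 10.6 kcal/mol barrier. A single initial conformer underlies the barrier. The step ends 22.8 kcal/mol below its start. The second minimum sits behind an activation barrier of 33.4 kcal/mol for the way back. One caution for your own notes: electronic energies contain no zero-point energy, while a hydrogen moves in this step.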